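Notes for later, structures first: `COC(OC)[C@H:9]([CH:1]=[CH2:7])[O:2][C:3](C)=[NH:8]>>COC(OC)/[CH:9]=[CH:1]\[CH2:7][NH:8][C:3](C)=[O:2]`. C9 carries three things: O2, the vinyl group made of C1 and C7, and a carbon with two methoxy groups. O2 leads on to C3. C3 bears a methyl group and a double bond to N8, and N8 has one hydrogen. C7 is the bare methylene end of the vinyl group.

Reading the two sides against each other: N8-C7 forms and O2-C9 breaks. C3-O2 rises to a double bond and N8-C3 drops to a single bond. C9-C1 rises to a double bond and C1-C7 drops to a single bond. At the transition state the six atoms C9, O2, C3, N8, C7 and C1 form a ring with a chair shape.

The step drawn here, read from left to right, is a [3,3]-sigmatropic rearrangement of an allylic imidate to an amide (the Overman type).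

The forecaster reasoned that swapping a carbon-oxygen single bond and a carbon-nitrogen double bond for a carbon-nitrogen single bond and a carbonyl should release a lot of energy. The forecaster concluded that so strong a driving force should put the transition state early. The forecaster argued that the two oxygens next to C9 should help that carbon carry positive character (a mistake, since they sit on the neighbouring saturated carbon and withdraw electron density from C9 inductively), and that nitrogen attack on the unactivated end carbon C7 would be less favourable. It expected O2-C9 to change before N8-C7 along the path, with everything in a single smooth stage. The forecaster assumed that a neutral unactivated imidate in the gas phase would need heating, and it guessed a barrier to match.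

Conventions for these notes: unless the sentence names something else, read every energy as electronic energy at B3LYP-D3(BJ)/def2-SVP in the gas phase and every barrier as measured from the minimum at the reactant end of the path. Also, bond orders are Wiberg bond orders in the IAO basis and charges are IAO charges.

On the climb, the atoms to watch are N8, C7, O2 and C9: once 26% of the stretch of the path in which the bonds change lies behind, the electronic energy at B3LYP-D3(BJ)/def2-SVP in the gas phase has come to 28.0 kcal/mol above the minimum at the reactant end of the path; N8-C7 measures 2.20 Å (bond order 0.18), O2-C9 measures 1.65 Å (0.71).

Where does the transition state lie? The transition state is reached at 44% of the stretch of the path in which the bonds change. The blind forecast that the transition state would be early does not hold: at the transition state the two forming and breaking bonds stand, on average, at 44% of their change in bond order; under 40% counts as early and over 60% as late, so it is central; the per cent of the stretch measures something else, the place on the way.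

How high is the top of the climb? The calculation comes to a barrier of 38.9 kcal/mol at ωB97M-V/def2-TZVP//B3LYP-D3(BJ)/def2-SVP in the gas phase, in electronic energy, above the minimum at the reactant end of the path. For the energies along this path the figure is a barrier of 32.5 kcal/mol at B3LYP-D3(BJ)/def2-SVP in the gas phase, in electronic energy, above the minimum at the reactant end of the path. The blind forecast of 28.0 kcal/mol for the barrier in electronic energy above the minimum at the reactant end of the path at B3LYP-D3(BJ)/def2-SVP in the gas phase turned out 4.5 kcal/mol too low.

Do the two bonds change together or one after the other? The blind forecast that O2-C9 would change before N8-C7 along the path stays open: the calculation does not settle it.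

And how many stages does the path have? The forecast that the path would run in one stage holds: the path has a single stage.

On the other side of the transition state, look again at N8-C7 and O2-C9: once 77% of the stretch of the path in which the bonds change lies behind, the electronic energy at B3LYP-D3(BJ)/def2-SVP in the gas phase has come to 17.4 kcal/mol above the minimum at the reactant end of the path; N8-C7 measures 1.72 Å (bond order 0.81), O2-C9 measures 2.11 Å (0.13).

From the point at 77% of that stretch the energy has 39.0 kcal/mol yet to fall to the minimum at the product end of the path. Overall the calculation gives a reaction energy of -21.6 kcal/mol at B3LYP-D3(BJ)/def2-SVP in the gas phase, in electronic energy, between the minima at the two ends of the path.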